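Question: in the step `C/[CH:8]=[C:4](\[C:1](N)=C/O)[NH2:6]>>C[CH:8](/[C:1](N)=C\O)[C-:4]=[NH2+:6]`, how do the bonds change along the path, where does the transition state lie, and how high is the barrier?

Start with the groups on the reacting atoms. In the reactant `C/[CH:8]=[C:4]([NH2:6])\[C:1](N)=C/O`, C4 carries the amino nitrogen N6, is drawn with a double bond to C8 and is joined by a single bond to C1. C8 bears a methyl group and one hydrogen. C1 carries an amino group of its own and is doubly bonded to a carbon that holds a hydroxyl group. In the product `C[CH:8]([C-:4]=[NH2+:6])/[C:1](N)=C\O`, C1 has moved across to the neighbouring carbon. The new bond C1-C8 forms. The old bond C1-C4 breaks. C8 is now a saturated carbon with four single bonds, and C4 keeps only two neighbours, C8 and N6, while C4-N6 rises from a single to a double bond, drawn with a negative formal charge on carbon and a positive one on nitrogen. The three reacting carbons make a three-membered ring at the transition state.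

What would one expect from these structures alone? The forecaster reasoned that the step must create a divalent carbon out of a stable alkene and should therefore cost a great deal of energy. It thought that lone-pair donation from N6 would ease the cost, and that the pi system on C1 could bridge the two carbons while migrating. The forecaster held that the loss of the conjugation and of the pi bond would still set the size of the barrier. Because the product was expected to lie so high, the transition state should come late. The forecaster argued that breaking and forming are coupled through the same bridged geometry, so the two bonds should change together. The path was expected to pass over one barrier in a single continuous stage.

Now to the calculation, with its conventions stated: the level is B3LYP-D3(BJ)/def2-SVP in the gas phase and the energies are given in electronic energy, unless something else is named; a barrier is counted from the minimum at the reactant end of the path; bond orders are Wiberg bond orders in the IAO basis.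

Look at the two distances from C1 where the bond changes begin: at 1% of the stretch of the path in which the bonds change the electronic energy at B3LYP-D3(BJ)/def2-SVP in the gas phase is 35.8 kcal/mol above the minimum at the reactant end of the path, with C1-C8 at 2.22 Å (bond order 0.05), C1-C4 at 1.52 Å (0.96).

The next thing to ask is where the top of the path stands, and the transition state lies at 26% of the stretch of the path in which the bonds change. On the position: the blind forecast that the transition state would be late does not hold: judged by how far the bond changes have come, the transition state is early.

The height of that top is the following question. The calculation gives a barrier of 63.5 kcal/mol in electronic energy above the minimum at the reactant end of the path at B3LYP-D3(BJ)/def2-SVP in the gas phase. A second level on the same geometry gives a barrier of 64.3 kcal/mol in electronic energy above the minimum at the reactant end of the path at ωB97M-V/def2-TZVP//B3LYP-D3(BJ)/def2-SVP in the gas phase. On the height: the blind forecast of 58.0 kcal/mol for the barrier in electronic energy above the minimum at the reactant end of the path at B3LYP-D3(BJ)/def2-SVP in the gas phase came out 5.5 kcal/mol too low.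

How do the two bonds share the path? For the new bond, C1-C8 reaches half of its change at 27% of the stretch of the path in which the bonds change, and for the old one, C1-C4 reaches half of its change at 45% of that stretch. On the sequence: the blind forecast that the two bonds would change together along the path does not hold: along the path C1-C4 lags behind C1-C8.

On the form of the path: the forecast that the path would run in one stage holds: the path has a single stage.

It remains to look at the same two distances from C1 at the product end: at 100% of the stretch of the path in which the bonds change the electronic energy at B3LYP-D3(BJ)/def2-SVP in the gas phase is 36.2 kcal/mol above the minimum at the reactant end of the path, with C1-C8 at 1.53 Å (bond order 0.94), C1-C4 at 2.28 Å (0.08).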